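Which bonds does this step break, which change their order, and what stands at its reacting atoms? In the drawing `COC[C:3]1=[CH:6][CH2:10][S:4](=O)(=O)[CH2:8][CH:2]=[C:9]1C>>COC/[C:3]([CH:6]=[CH2:10])=[C:9](\C)[CH:2]=[CH2:8].O=[S:4]=O`, a sulfonyl group at S4 lies between the methylene carbons C8 and C10, a methoxymethyl group sits on C3 and a methyl group sits on C9. The step drawn here, read from left to right, is a cheletropic loss of sulfur dioxide from a 2,7-dihydrothiepine 1,1-dioxide to a hexa-1,3,5-triene whose middle double bond is cis along the chain. In the triene that forms, the chain runs cis through the middle double bond, so the two other groups on that bond, one of them a methyl group, stand cis to each other; whether the bond is labelled E or Z depends only on the priority ranks of its groups. The reactant `COC[C:3]1=[CH:6][CH2:10][S:4](=O)(=O)[CH2:8][CH:2]=[C:9]1C` is a seven-membered ring of six carbons and one sulfur, and it has two carbon-carbon double bonds. The product side has two separate molecules: the triene `[CH2:8]=[CH:2]/[C:9](C)=[C:3](\[CH:6]=[CH2:10])COC` and sulfur dioxide `O=[S:4]=O`, made up of S4 and its two oxygens. Two bonds break, C10-S4 and C8-S4, and S4 ends up bonded to oxygen alone. No two atoms that were apart in the reactant become bonded in the products. C10-C6 rises to a double bond, as do C3-C9 and C2-C8. C6-C3 and C9-C2 each drop to a single bond. C6 and C2 each bear one hydrogen, while C10 and C8 each bear two. In the triene, C6 and C10 form a vinyl group on C3, and C2 and C8 form a vinyl group on C9. All energies are electronic energies in the gas phase; one set of geometries, optimised at B3LYP-D3(BJ)/def2-SVP, serves both levels; each reaction energy is taken between the separate, relaxed molecules of the two sides. The reaction energy of this step is 18.5 kcal/mol at B3LYP-D3(BJ)/def2-SVP, 21.9 kcal/mol at B3LYP-D3(BJ)/def2-TZVP; that is a shift of +3.4 kcal/mol. Over 137 counted steps of this class, the shift has a median of +3.2 kcal/mol, eight of ten from +1.7 kcal/mol to +3.9 kcal/mol; among those counted, this step lies inside that span. With a further step of this class in hand, the reaction energy at B3LYP-D3(BJ)/def2-TZVP is estimated as the one at B3LYP-D3(BJ)/def2-SVP plus 3.2 kcal/mol, with a margin of 1.5 kcal/mol, that span's farthest reach from its median; such a margin covers the move from one level to the other and says nothing of the error left at the second. Applied to this step, the rule turns 18.5 kcal/mol into 21.7 kcal/mol (plus 3.2 kcal/mol), against 21.9 kcal/mol at B3LYP-D3(BJ)/def2-TZVP, a gap of 0.2 kcal/mol, inside the margin.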